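`[Rh+2:2]<-1<-2<-3<-4(<-[cH-]5[cH]4[cH]3[cH]2[cH]51)([O:3]C(=[O:5])C(C)(C)C)<-[n:1]1c2c(cccc2)c(C(N[C@H](C)[C@@H]2CCCO2)=O)cc1-c1[cH:4]cc(C)o1`

How high is the barrier when rhodium takes the furan carbon C4 from its hydrogen? The step reads `[Rh+2:2]<-1<-2<-3<-4(<-[cH-]5[cH]4[cH]3[cH]2[cH]51)([O:3]C(=[O:5])C(C)(C)C)<-[n:1]1c2c(cccc2)c(C(N[C@H](C)[C@@H]2CCCO2)=O)cc1-c1[cH:4]cc(C)o1>>[Rh+2:2]1<-2<-3<-4<-5(<-[cH]6[cH]5[cH-]4[cH]2[cH]63)(<-[n:1]2c3c(cccc3)c(C(=O)N[C@@H]([C@H]3OCCC3)C)cc2-c2oc(c[c:4]21)C)<-[O:3]=C(C(C)(C)C)[OH:5]`. The step is a metalation of an aromatic carbon by rhodium, with the proton passed to a bound carboxylate. In the starting complex Rh2 holds cyclopentadienyl and pivalate, and the quinoline nitrogen N1 completes the set. Behind the coordinates and energies stands OrbMol v2, a neural network potential. Arrows mark atoms through which ligands lend electrons to the metal, and neighbouring carbons with arrows are held side-on as one unit. At the start C4 is within reach of Rh2, a contact that is not drawn. In the drawing Rh2-C4 and H4-O5 form while C4-H4 breaks. The amide arm on the quinoline, with its five-membered oxygen ring, stands apart from the atoms that change.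

The forecaster worked blind, given the drawing, the kind of step and a note on the starting form, and no number. It took the metal for a trivalent cationic rhodium whose lean on the furan carbon C4 made the start a pre-organised complex, with much of the metal-carbon contact paid for before the saddle point. The electron-rich, methyl-bearing furan was thought to hold this electrophilic centre well, which lowered the start and kept the barrier from being tiny. The free carbonyl oxygen O5 of the fairly basic pivalate was pictured swinging toward H4 through a six-membered arrangement while O3 stayed on the metal. At the transition state the forecaster placed the metal-carbon bond as almost formed and the proton about midway to O5. It judged the unsubstituted ring and the distant amide chain of little account, and the five-membered metallacycle of modest strain. The end form, pivalic acid held through O3, was judged mildly downhill on the strength of the metal-aryl bond and the chelate.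

OrbMol v2 aims to copy ωB97M-V/def2-TZVPD, and a small network trained at that level on similar steps corrected the electronic energies. The system holds one positive charge in all, with no counterion. Gas-phase electronic energy is meant, measured from the first minimum. The computation finds a climb of 8.4 kcal/mol to the saddle point and a return barrier of 18.4 kcal/mol. The path started from one starting conformer. The barrier is counted from the form with one free carboxylate arm, not from the chelate. For the barrier the forecast was 11.5 kcal/mol, 3.1 kcal/mol too high. Counted from the start, the final form is 10.0 kcal/mol lower. For end minus start the guess stood at -5.0 kcal/mol, 5.0 kcal/mol too high. Zero-point energy is missing from the electronic energies, while a hydrogen moves in this step.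

The geometry follows the same path atom by atom. Rh2-C4 runs from 2.46 Å before the step to 2.18 Å at the saddle and to 2.02 Å after the step. The guess for Rh2-C4 at the saddle point, 2.17 Å, turned out 0.01 Å too short. Before the step C4-H4 is 1.08 Å, at the saddle point 1.28 Å. The guess for C4-H4 in the transition state, 1.35 Å, lay 0.07 Å too long. H4-O5 moves from 1.36 Å in the transition state to 0.98 Å after the step. The angle C4-H4-O5 measures 171° at the saddle point. After the step the drawing carries a five-membered ring through Rh2, N1 and C4, and the pivalic acid stays on the metal through O3. Rh2-O3 reads 2.07 Å at the transition state, against 2.03 Å before the step and 2.13 Å after the step. The angle N1-Rh2-C4 runs from 79° at the transition state to 79° after the step. The angle O3-Rh2-C4 is 97° in the transition state. The remaining steps of the cycle were left out.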